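`[H]/N=[C:6](\[N:2]=[C:1](\C)N)[C:9](C)=O`

The ring in which the bonds change holds four reacting atoms at the saddle point, C1, N2, C6 and C9, in this rearrangement of one molecule: `[H]/N=[C:6](\[N:2]=[C:1](\C)N)[C:9](C)=O>>C[C:9](=O)[C@@:1](C)(N)[N:2]=[C:6]=N`. The steps of one class all share one pattern of changing bonds between the same elements; in this step a carbon-carbon bond forms, a carbon-carbon bond breaks, a carbon-nitrogen single bond becomes a double bond and a carbon-nitrogen double bond becomes a single bond; the members are steps that start from one molecule, taken from two public data sets and computed anew. Membership goes by the changing bonds and by which of them share an atom, not by what else the molecule bears; the largest member has 10 non-hydrogen atoms.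

The reactant is an open chain. C6 has three neighbours: an imino nitrogen that carries one hydrogen and is doubly bonded to C6; N2, joined by a single bond; and C9, the carbonyl carbon of an acetyl group, which bears a methyl group and a doubly bonded oxygen. N2 is doubly bonded to C1, and C1 bears a methyl group and an amino group. C9 and C1 stand at the two ends of the four-atom chain C9, C6, N2, C1. In this step, C9-C1 forms between those two ends and C6-C9 breaks. C6-N2 rises to a double bond, and C1-N2 drops to a single bond. In the product, C1 is a stereocentre with four single bonds, to the acetyl carbon C9, N2, a methyl group and an amino group, while C6 bears two nitrogens, N2 and the imino nitrogen, each by a double bond.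

B3LYP-D3(BJ)/def2-SVP, gas phase, for energies, geometries and harmonic frequencies alike; in this class one molecule passes through the saddle point, and both barriers count from the minimum at the reactant end of the path. To the electronic barrier is added the change in zero-point energy, the energy that a molecule's vibrations keep even at absolute zero. For this step the calculation gives 89.6 kcal/mol in electronic energy and 86.6 kcal/mol with zero-point energy: its correction is -3.0 kcal/mol. 139 steps of the class are counted: their median correction is -2.6 kcal/mol, and four of five run from -3.7 kcal/mol to -1.7 kcal/mol; this step's correction lies inside that range. A margin of 1.1 kcal/mol around the electronic barrier less 2.6 kcal/mol took in at least four in five of these steps: keep it for a further step. Here: 89.6 kcal/mol less 2.6 kcal/mol leaves 87.0 kcal/mol, against 86.6 kcal/mol computed: 0.4 kcal/mol apart, inside the margin.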